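The bonds to be made and broken can be read by their atom labels from the drawn reaction: `C[S@@:1](=[O:4])[CH2:7][CH:6]1CCCC1>>C[S:1][OH:4].C1CC[C:6](=[CH2:7])C1`. The step drawn here, read from left to right, is a sulfoxide syn elimination. H6-O4 is the new bond, while C6-H6 and C7-S1 break, and C6-C7 rises to a double bond. The reactant is a sulfoxide: S1 carries a methyl group, a double-bonded oxygen O4 and the methylene carbon C7, and it is drawn with a defined configuration. The other end of that methylene is joined to a five-membered carbon ring. C6 is the ring carbon bonded to C7, and it carries H6 as well as two ring neighbours. One product is methylenecyclopentane, with C6 in the ring and C7 as the methylene end of the double bond. The other is methanesulfenic acid: S1 carries the methyl group and a single bond to O4, and O4 carries the former H6. Reaction energies are differences between the separate, relaxed molecules of the two sides; both levels are run on one set of geometries, from B3LYP-D3(BJ)/def2-SVP; the comparison is of electronic energies in the gas phase. For this step the calculation gives a reaction energy of 3.1 kcal/mol at B3LYP/def2-SVP and of 9.3 kcal/mol at B3LYP-D3(BJ)/def2-SVP, a shift of +6.2 kcal/mol. Over 87 counted steps of this class, shifts run from +6.2 kcal/mol to +11.4 kcal/mol in eight cases of ten, with a median of +7.5 kcal/mol; this step is among those counted and lies at the lower end of that span. On a further step of the class, add 7.5 kcal/mol to the value at B3LYP/def2-SVP, and the result estimates its reaction energy at B3LYP-D3(BJ)/def2-SVP, allowing 3.9 kcal/mol (how far the span above reaches from its median); such a margin covers the move from one level to the other and says nothing of the error left at the second. This step by the rule: 3.1 kcal/mol plus 7.5 kcal/mol comes to 10.6 kcal/mol; the calculation at B3LYP-D3(BJ)/def2-SVP has 9.3 kcal/mol; the difference, 1.3 kcal/mol, is inside the margin. A basis as small as def2-SVP describes oxidised sulfur poorly. With the geometries unchanged, a better level, ωB97M-V/def2-TZVP, gives this step a reaction energy of +16.8 kcal/mol.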